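The ethyl member: `CC/[N:2]=[CH:1]/[CH:9]=[C:3](/C)[O:7][SiH:4](C)C>>CC[N:2](/[CH:1]=[CH:9]\[C:3](C)=[O:7])[SiH:4](C)C`

The cyanomethyl member: `C/[C:3](=[CH:9]/[CH:1]=[N:2]/CC#N)[O:7][SiH:4](C)C>>C[C:3](/[CH:9]=[CH:1]\[N:2](CC#N)[SiH:4](C)C)=[O:7]`

As drawn, from left to right, either reaction is a 1,5-shift of a silyl group from oxygen to nitrogen.

The single change between the two structures is the group on N2: an ethyl group in the ethyl member, a cyanomethyl group in the cyanomethyl member. Everything else is the same in both. Each starting molecule is an open chain running N2, C1, C9, C3, O7, with an imine at one end and a silyl enol ether at the other. N2 is double-bonded to C1, C9 is double-bonded to C3, and C3 also carries a methyl group. O7 holds the dimethylsilyl group, whose silicon, Si4, bears two methyl groups and one hydrogen. In both reactions N2-Si4 forms and O7-Si4 breaks. Along the chain, N2-C1 drops to a single bond, C9-C3 drops to a single bond, C1-C9 rises to a double bond and C3-O7 rises to a double bond. The changed group stands on N2, an atom that gains a bond. In both members a methylene carbon is bonded to N2. That carbon ends in a methyl group in the ethyl member and a cyano group in the cyanomethyl member, which puts the cyano group one carbon away from N2. Each product is a methyl ketone whose C9 end is joined through C1 to N2, and N2 bears the dimethylsilyl group and the ethyl or cyanomethyl group.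

The barriers are given in electronic energy, in the gas phase; for either member a barrier is the height above the reactant at its lowest located minimum; the geometries come from B3LYP-D3(BJ)/def2-SVP for both levels; no lower barrier is named where the two lie within 1.0 kcal/mol.

At M06-2X/def2-TZVP the calculation gives 3.3 kcal/mol for the ethyl member and 5.3 kcal/mol for the cyanomethyl member: the ethyl member has the lower barrier, by 2.0 kcal/mol.

The ethyl member's barrier stands at 2.5 kcal/mol and the cyanomethyl member's at 4.2 kcal/mol at ωB97M-V/def2-TZVP, a gap of 1.7 kcal/mol with the ethyl member as the lower.

From M06-2X/def2-TZVP to ωB97M-V/def2-TZVP the ethyl member's barrier moves by -0.8 kcal/mol and the cyanomethyl member's by -1.1 kcal/mol; the gap, the cyanomethyl member's barrier less the ethyl member's, goes from +2.0 kcal/mol to +1.7 kcal/mol: a move of 0.3 kcal/mol.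

Over 72 counted pairs, made of 62 reactions of this class, 1.3 kcal/mol is the median size of a barrier's move and 0.4 kcal/mol that of a gap's; eight of ten gaps move by 0.7 kcal/mol or less; counted over the 51 pairs whose gap is called at M06-2X/def2-TZVP: the same order at ωB97M-V/def2-TZVP in 50, the other order in none, too close to call in 1; this pair is one of those counted.

Turning to a further pair of the class, the gap at ωB97M-V/def2-TZVP is estimated as the gap at M06-2X/def2-TZVP, plus or minus 0.7 kcal/mol in eight cases of ten; the barriers themselves move at least twice as far: 1.3 kcal/mol in the median against 0.4 kcal/mol; these numbers leave aside how near either level comes to the truth.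

The gap of this pair moves by 0.3 kcal/mol, which lies within the 0.7 kcal/mol that covers eight cases of ten; the order of the two holds, with the ethyl member the lower at M06-2X/def2-TZVP as at ωB97M-V/def2-TZVP.

How often such an estimate holds was counted on some computed cases of the class; for further cases it may hold less often.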